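`[H]/N=C(\C=O)O[C:4](=C)[N+:1]#[C-:8]`

C4-N1 has to break and C4-C8 has to form, and a synthetic chemist reads both off the drawing of the reaction: `[H]/N=C(\C=O)O[C:4](=C)[N+:1]#[C-:8]>>[H]/N=C(\C=O)O[C:4](=C)[C:8]#[N:1]`. In this step, as in every member of its class, a carbon-carbon bond forms and a carbon-nitrogen bond breaks; the members are steps that start from one molecule, all from a public data set and recomputed here. The sorting looks at the changing bonds and at which of them share an atom, at nothing beyond in the molecule; the members hold up to 10 non-hydrogen atoms. The reactant is a small open-chain molecule with plenty packed onto few atoms. One carbon carries three things: a double bond to an imine nitrogen with its hydrogen, a formyl group, and an oxygen. That oxygen leads on to C4, the carbon that matters here. C4 has three neighbours: the oxygen, a methylene end held by a double bond, and N1. N1 carries a formal plus charge and is triple-bonded to C8, which carries a formal minus charge and has no other neighbour, so these two atoms make up an isocyano group, tied to C4 through its nitrogen. At the saddle point, the calculation has the reacting atoms C4, N1 and C8 in a ring of three atoms. The product carries a cyano group on C4, attached through C8, with N1 as its outer atom and neither atom charged. Barriers from the minimum at the reactant end of the path, in electronic energy, in the gas phase, on geometries optimised at B3LYP-D3(BJ)/def2-SVP. 40.7 kcal/mol at B3LYP/def2-SVP, 40.9 kcal/mol at B3LYP-D3(BJ)/def2-SVP: this step's barrier moves by +0.2 kcal/mol between the two. In its class, 155 steps computed alike, the same change comes to +0.3 kcal/mol in the median and to between -0.3 kcal/mol and +0.8 kcal/mol in eight of ten: this step lies inside that span. A small median move, +0.3 kcal/mol: the allowance is what to mind; take the barrier at B3LYP/def2-SVP of a next step computed alike and add the median of its class; the barrier at B3LYP-D3(BJ)/def2-SVP should lie within 0.6 kcal/mol of that: in the class itself that held for eight of ten or more of the steps. This step's own barriers, 40.7 kcal/mol at B3LYP/def2-SVP and 40.9 kcal/mol at B3LYP-D3(BJ)/def2-SVP, differ by 0.2 kcal/mol; adding the median gives 41.0 kcal/mol and leaves 0.1 kcal/mol: within the allowance. This step belongs to the 155 steps counted.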